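Student: Which bonds have to be made and broken in `C[C@H]1O[C@H:8]1[CH2:2][OH:3]>>C[C@H]1O[CH2:8]1.[O:3]=[CH2:2]`?

Tutor: C8-H3 has to be made, O3-H3 and C8-C2 have to be broken, and C2-O3 rises to a double bond. A carbon-hydrogen bond forms, a carbon-carbon bond breaks, a hydrogen-oxygen bond breaks and a carbon-oxygen single bond becomes a double bond: this pattern the step shares with the other members of its class, steps that start from one molecule, all from two public data sets, all recomputed at one level. In the steps of one class the same bonds change and the same ones share an atom; the members have at most 10 non-hydrogen atoms.

Take the reactant atom by atom. It is an epoxide, a three-membered ring of two carbons and one oxygen, with a stereocentre at each ring carbon. One ring carbon bears a methyl group and a hydrogen. The other, C8, bears a hydrogen and a side chain of one carbon: C2, a methylene carbon that carries the hydroxyl group. O3 is the oxygen of that hydroxyl group and H3 is its hydrogen. Read along the reacting atoms, C8 is bonded to C2, C2 to O3, and O3 to H3; C8 and H3 are the two ends of that chain, and they are the pair joined by the new bond. At the saddle point these reacting atoms form a ring of four atoms.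

The step gives two molecules. One is an epoxide with a single methyl group, whose C8 now bears two hydrogens, the former H3 among them, in place of the side chain. The other is formaldehyde, built from C2 with its two hydrogens and from O3, which now bears no hydrogen.

In this class one molecule passes through the saddle point; its barriers here are measured from the minimum at the reactant end of the path, at B3LYP-D3(BJ)/def2-SVP, on that level's own geometries and harmonic frequencies, the gas ideal at 1 atm, 298.15 K. The Gibbs free energy of activation is the electronic barrier plus the changes in zero-point energy and thermal enthalpy, plus the entropy term, which is minus the temperature times the change in entropy. The electronic barrier of this step, 96.8 kcal/mol, becomes 91.0 kcal/mol in free energy: the correction amounts to -5.8 kcal/mol. One molecule keeps its translation and nearly all its rotation: the entropy term alone comes to -0.6 kcal/mol. The class is counted over 191 steps: their median correction is -5.2 kcal/mol, and four in five of them fall between -6.4 kcal/mol and -3.9 kcal/mol; the step told here lies inside that range. On a further step of the class take 5.2 kcal/mol off the electronic barrier and keep a margin of 1.3 kcal/mol: that held in at least four of five counted steps. On this step the rule predicts 91.6 kcal/mol, the calculation finds 91.0 kcal/mol, 0.6 kcal/mol away, inside the margin.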